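`C[C:5](C)([CH:9]=[O:7])[CH2:4][CH3:1]`

Start with the bookkeeping, and take nothing on trust. One bond forms: O7-H1. Two bonds break: C1-H1 and C5-C4. Beside these, C4-C1 rises to a double bond, C5-C9 rises to a double bond, and C9-O7 drops to a single bond. The whole change is `C[C:5](C)([CH:9]=[O:7])[CH2:4][CH3:1]>>C[C:5](C)=[CH:9][OH:7].[CH2:1]=[CH2:4]`. The aldehyde `[CH3:1][CH2:4][C:5](C)(C)[CH:9]=[O:7]` carries its carbonyl group on the quaternary carbon C5, and the ethyl arm on that same carbon ends in C1, which holds H1. The products are the enol `C[C:5](C)=[CH:9][OH:7]` and ethene, `[CH2:1]=[CH2:4]`. Counting round the reacting atoms, O7, C9, C5, C4, C1 and H1, gives the ring of six atoms at the transition state.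

What has to be known? How high is the barrier? Where along the path does the transition state lie? Does the path run through any resting place between the two ends? And how do the hydrogen's old bond and its new bond compare at the top?

Two conventions must be fixed, or the numbers mean nothing. On bonding, by bond order is meant the Wiberg bond order in the IAO basis. On energy, what follows is electronic energy at B3LYP-D3(BJ)/def2-SVP in the gas phase wherever nothing else is named, with each barrier counted from the minimum at the reactant end of the path.

Now to the reactant end of the path. The things to look at are the distance from O7 to H1 and the state of the two bonds that are to break. In the calculation, 3% into the stretch of the path in which the bonds change, the electronic energy at B3LYP-D3(BJ)/def2-SVP in the gas phase stands at 15.3 kcal/mol above the minimum at the reactant end of the path; O7-H1 is 1.90 Å long (bond order 0.03), C1-H1 is 1.09 Å long (0.92), C5-C4 is 1.73 Å long (0.88).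

The next thing to ask is how the path is built. According to the computed profile, the path runs in one stage. That leaves the location of its top, and here the transition state comes at 56% of the stretch of the path in which the bonds change. A position on the path is one measure; the bond changes themselves are another, and judged by how far the bond changes have come, the transition state is central.

What about the hydrogen, which sits between its old carbon partner and its new oxygen partner? The bond orders show that at the transition state, C1-H1 and O7-H1 are about equally far along.

Then the height, the question held back until the geometry was clear. The path's own top corresponds to a barrier of 54.1 kcal/mol in electronic energy above the minimum at the reactant end of the path at B3LYP-D3(BJ)/def2-SVP in the gas phase. A sceptic wants a second opinion on the same geometry, and a single-point energy supplies a barrier of 60.3 kcal/mol in electronic energy above the minimum at the reactant end of the path at ωB97M-V/def2-TZVP//B3LYP-D3(BJ)/def2-SVP in the gas phase.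

What remains is the product end. There the points of interest are whether H1 has settled on O7, and how much still connects C1 to H1 and C5 to C4. At this end, 99% into the stretch of the path in which the bonds change, the electronic energy at B3LYP-D3(BJ)/def2-SVP in the gas phase stands at 40.4 kcal/mol above the minimum at the reactant end of the path; O7-H1 is 0.98 Å long (bond order 0.79), C1-H1 is 1.99 Å long (0.06), C5-C4 is 2.69 Å long (0.04).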